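The question is which bonds change in `CC(C)[C:4]#[N+:6][O-:2].C/[CH:9]=[CH:7]/[N+](=O)[O-]>>CC(C)[C:4]1=[N:6][O:2][C@H:7]([N+](=O)[O-])[C@H:9]1C` and how high the barrier of this step is.

In the nitrile oxide `CC(C)[C:4]#[N+:6][O-:2]`, an isopropyl group sits on C4, and C4 is joined by a triple bond to N6. N6 carries the formal positive charge and is bonded to O2, the terminal oxygen, which carries the formal negative charge. In the alkene `C/[CH:9]=[CH:7]/[N+](=O)[O-]`, C7 bears the nitro group and one hydrogen, while C9 bears a methyl group and one hydrogen. The double bond between these two carbons is drawn trans, with the methyl and nitro groups on opposite sides.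

As drawn, from left to right, this step is a 1,3-dipolar cycloaddition of a nitrile oxide to an alkene.

Two bonds form. C4-C9 forms between the carbon of the nitrile oxide and the alkene carbon that bears the methyl group. O2-C7 forms between the terminal oxygen and the alkene carbon that bears the nitro group. C4-N6 drops from a triple to a double bond, and C9-C7 drops to a single bond. As drawn, no bond breaks. The isopropyl, methyl and nitro groups stay on their atoms. At the saddle point the reacting atoms form a ring of five atoms.

New in the product `CC(C)[C:4]1=[N:6][O:2][C@H:7]([N+](=O)[O-])[C@H:9]1C` is a five-membered ring running through C4, N6, O2, C7 and C9, with formal charge gone from N6 and O2. C4 keeps the isopropyl group and now bears C9 as well. C7 and C9 are drawn as stereocentres.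

The geometries come from B3LYP-D3(BJ)/def2-SVP; the barriers, electronic energies in the gas phase, count from the separated molecules. From B3LYP-D3(BJ)/def2-SVP to ωB97M-V/def2-TZVP this step's barrier goes from 7.2 kcal/mol to 12.4 kcal/mol: by +5.2 kcal/mol. Among the 1,453 steps of its class computed alike the median move is +4.9 kcal/mol; between +3.8 kcal/mol and +5.7 kcal/mol lie eight of ten: this step lies inside that span. Add the class's median to a barrier at B3LYP-D3(BJ)/def2-SVP: in eight of ten or more of these steps the sum lay within 1.1 kcal/mol of the barrier at ωB97M-V/def2-TZVP; on a next step of the class allow for as much. For this step the sum is 12.1 kcal/mol and the barrier at ωB97M-V/def2-TZVP 12.4 kcal/mol: 0.3 kcal/mol apart, within the allowance.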